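The question is how high the barrier of the step `CC(C)/[CH:1]=[CH:3]\[O:5][CH2:2][C:4]#[CH:8]>>CC(C)[C@H:1]([CH:8]=[C:4]=[CH2:2])[CH:3]=[O:5]` stands, how long the bonds C1-C8 and O5-C2 are at the transition state, and where along the path that transition state lies.

The forecaster could see the drawn structures, the bonds that change, the level and the medium, and it could see no number of the calculation. What the structures offer is this. In the reactant the chain runs from the isopropyl group on C1 through the double bond to C3, on to the ether oxygen O5, then to the methylene carbon C2, and from C2 to the alkyne carbon C4, which ends in the terminal carbon C8. In the product C1 carries the isopropyl group, the carbonyl carbon C3 and the allene end C8, and the allene runs from C8 through C4 to C2. The terminal carbon C8 keeps its hydrogen, and C2 becomes the methylene end of the allene. C1 is a stereocentre in the product as drawn. Neither side holds a ring, and no atom bears a formal charge on either side.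

Reading the two sides against each other, C1-C8 forms and O5-C2 breaks. Around these two events the drawn bonds shift: C3-O5 rises to a double bond, C1-C3 drops to a single bond, and C2-C4 rises to a double bond. C4-C8 is drawn triple on the left and double on the right.

The step drawn here, read from left to right, is a propargyl Claisen-type [3,3]-sigmatropic rearrangement to an allene.

The forecaster pictured the six atoms C1, C3, O5, C2, C4 and C8 passing through one cyclic transition structure. The forecaster judged that the isopropyl group on C1 would change nothing fundamental. It reasoned that the alkyne would bring no heteroatom or conjugating group to lower the barrier. The forecaster expected a further cost because a linear alkyne would have to bend to reach C1. The forecaster inferred a single figure for the free-energy barrier from these points. The forecaster pictured a transition state with both partial bonds stretched, and it guessed a distance for each of them. The forecaster expected a geometry close to neither the reactant nor the product, which would make the transition state central.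

Now to the calculation. Energies are given in free energy (low modes after Grimme, 1 M) at ωB97M-V/def2-TZVP//B3LYP-D3(BJ)/def2-SVP in the gas phase, unless something else is named, and a barrier is counted from the minimum at the reactant end of the path. The path runs in one stage. For this rearrangement the calculation gives a 31.0 kcal/mol barrier in free energy (low modes after Grimme, 1 M) above the minimum at the reactant end of the path at ωB97M-V/def2-TZVP//B3LYP-D3(BJ)/def2-SVP in the gas phase. The blind forecast of 29.0 kcal/mol for the barrier in free energy (low modes after Grimme, 1 M) above the minimum at the reactant end of the path at ωB97M-V/def2-TZVP//B3LYP-D3(BJ)/def2-SVP in the gas phase came out 2.0 kcal/mol too low, which counts as a hit. The overall balance of the step is a reaction energy in free energy (low modes after Grimme, 1 M) between the minima at the two ends of the path at ωB97M-V/def2-TZVP//B3LYP-D3(BJ)/def2-SVP in the gas phase that comes to -22.3 kcal/mol.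

Next comes the geometry. The new carbon-carbon bond has a C1-C8 distance of 1.52 Å at the product end of the path, set against a C1-C8 distance of 2.23 Å at the transition state. The forecast of 2.25 Å for C1-C8 came out 0.02 Å too long, which counts as a hit. The carbon-oxygen bond of the ether enters with an O5-C2 distance of 1.41 Å at the reactant end of the path and reaches an O5-C2 distance of 1.79 Å at the transition state. The forecast of 1.95 Å for O5-C2 came out 0.16 Å too long.

The electrons are the next thing to read. Bond orders are Wiberg bond orders in the IAO basis and charges are IAO charges, at B3LYP-D3(BJ)/def2-SVP. Read through the bond orders, the saddle point has C1-C8 with a bond order of 0.31 at the transition state and O5-C2 with a bond order of 0.53. The neighbours on the oxygen side show C3-O5 with a bond order of 1.33 and C1-C3 with a bond order of 1.49. The alkyne side shows C2-C4 with a bond order of 1.35 and C4-C8 with a bond order of 2.45. For the oxygen atom the calculation has a charge of -0.33 e on O5 at the reactant end of the path and a charge of -0.40 e on O5 at the transition state. The methylene carbon has a charge of -0.05 e on C2 at the reactant end of the path and a charge of -0.12 e on C2 at the transition state. The alkene terminus has a charge of -0.18 e on C1 at the reactant end of the path and a charge of -0.14 e on C1 at the transition state. The alkyne terminus has a charge of -0.21 e on C8 at the reactant end of the path and a charge of -0.18 e on C8 at the transition state.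

Where on the path, then, does the saddle point lie? C1-C8 stands at 32% of its change in bond order, and O5-C2 stands at 44% of its change in bond order. The two forming and breaking bonds have made 38% of their change in bond order on average. The blind forecast that the transition state would be central does not hold: the saddle point is early.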